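`[CH:8]#[N+:9][O-:5].C[C:1](C)=[CH:7]C=O`

On seeing the two molecules, the forecaster thought of a ring closure in which both ends of the three-atom unit C8, N9, O5 add across the double bond C1-C7. That much can be read from the drawings: C8-C1 forms, O5-C7 forms, and the product holds a ring of five atoms with the two methyl groups on C1 and the aldehyde group on C7. Partner A is `[CH:8]#[N+:9][O-:5]`, which bears O5, C8 and N9, and partner B is `C[C:1](C)=[CH:7]C=O`, which bears C1 and C7.

Which end would bond more tightly at the saddle point? The forecaster reasoned that the aldehyde group pulls electron density out of the double bond and leaves C1 as the electrophilic end. It mistook C8 for the nucleophilic end of its molecule, though in a nitrile oxide that end is the oxygen, O5. The carbon-carbon contact was therefore expected to be the tighter of the two, and the carbon-oxygen contact was expected to stay the longer one.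

How high would the climb be? The forecaster argued that the two methyl groups on C1 would hamper the approach of the other molecule. It reasoned that the aldehyde group next to C7 would add to that hindrance. The barrier was thus expected to lie somewhat above that of an alkene with fewer substituents.

Where on the path would the saddle point lie? The forecaster assumed that such a ring closure releases energy, and it inferred that both new bonds would still be long at the top.

Now to the optimised geometry, whose reacting atoms make a ring of five atoms, with the aldehyde carbonyl group s-cis to the double bond C1-C7. The vibrational analysis shows a single imaginary frequency of 412i cm-1. For the carbon-carbon contact the saddle point has C8-C1 at 2.09 Å at the transition state, against C8-C1 at 1.52 Å at the product end of the path. The blind forecast of 2.25 Å for C8-C1 at the transition state is 0.16 Å longer than the calculated value.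

The carbon-oxygen contact comes next. The calculation finds O5-C7 at 2.44 Å, and the closed ring has O5-C7 at 1.44 Å at the product end of the path. On this distance, the blind forecast of 2.45 Å for O5-C7 at the transition state is 0.01 Å longer than the calculated value and counts as a hit.

What does the climb cost? A word on conventions is needed here: the level is M06-2X/def2-TZVP//B3LYP-D3(BJ)/def2-SVP in the gas phase and the energies are given in electronic energy, unless something else is named; a barrier is counted from the complex of the two partners. The computed profile has a barrier of 22.2 kcal/mol in electronic energy above the complex of the two partners at M06-2X/def2-TZVP//B3LYP-D3(BJ)/def2-SVP in the gas phase. The blind forecast of 14.5 kcal/mol for the barrier in electronic energy above the complex of the two partners at M06-2X/def2-TZVP//B3LYP-D3(BJ)/def2-SVP in the gas phase lies 7.7 kcal/mol under the calculated value. Beyond the top the path ends with a reaction energy of -36.8 kcal/mol in electronic energy between the minima at the two ends of the path at M06-2X/def2-TZVP//B3LYP-D3(BJ)/def2-SVP in the gas phase.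

How far have the bonds come at the top? For this question, by bond order is meant the Wiberg bond order in the IAO basis, by charge the IAO charge, at B3LYP-D3(BJ)/def2-SVP. In these terms C8-C1 has made 37% of its change in bond order at the transition state, and O5-C7 has made 20% of its change in bond order. The double bond of partner B shows a C1-C7 bond order of 1.47. Over both new bonds, on average the two forming bonds stand at 28% of their change in bond order. As to the place of the top on the path, the blind forecast that the transition state would be early holds: the saddle point is early.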